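In the reaction as drawn, `NC(=O)[C:3](/[CH:1]=[CH:6]\[CH:7]=[CH2:8])=[CH2:5]>>NC(=O)[C:3]1=[CH:1][CH:6]=[CH:7][CH2:8][CH2:5]1`, one substituent sits on the carbons that take part: a primary carboxamide group on C3, attached through its carbonyl carbon. The step drawn here, read from left to right, is a 6 pi electrocyclic ring closure. Every other position along the reacting chain carries hydrogen alone: C1, C6 and C7 bear one hydrogen each, and the chain ends C5 and C8 are methylene carbons with two hydrogens each. The reactant `[CH2:8]=[CH:7]/[CH:6]=[CH:1]\[C:3](=[CH2:5])C(N)=O` is an open chain of six carbons, read C5, C3, C1, C6, C7, C8, with double bonds drawn between C5 and C3, between C1 and C6, and between C7 and C8, and single bonds between those pairs. C3 and C7 are drawn cis across the C1-C6 double bond. The carbon-oxygen and carbon-nitrogen bonds of the carboxamide group take no part in the changes of bonding. One bond forms and none breaks: the two chain ends join in the new bond C8-C5. C1-C3 rises to a double bond, and C7-C6 rises to a double bond. C3-C5 drops to a single bond, C6-C1 drops to a single bond, and C8-C7 drops to a single bond. The product `NC(=O)[C:3]1=[CH:1][CH:6]=[CH:7][CH2:8][CH2:5]1` holds a new six-membered ring, in which C5 and C8 are neighbouring methylene carbons and C3 bears the carboxamide group beside its ring double bond to C1. Counted from the reactant at its lowest located minimum: electronic energies, gas phase, geometries from B3LYP-D3(BJ)/def2-SVP throughout. The barrier of this step: 27.8 kcal/mol at M06-2X/def2-TZVP; 28.0 kcal/mol at ωB97M-V/def2-TZVP; the move, +0.2 kcal/mol. Its class, 171 steps computed alike, has a median of -0.4 kcal/mol for that change, with eight of ten from -1.0 kcal/mol to +0.2 kcal/mol: this step lies at the upper edge of that span. The class's median move, -0.4 kcal/mol, is small: what counts on a next step of this class computed alike is the allowance: the barrier at M06-2X/def2-TZVP with the median added came within 0.6 kcal/mol of the barrier at ωB97M-V/def2-TZVP in eight of ten or more of these steps. This step's own sum, 27.4 kcal/mol, misses its barrier at ωB97M-V/def2-TZVP by 0.6 kcal/mol: within the allowance; without the median added the miss is 0.2 kcal/mol; this step is itself among the 171 steps counted.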